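Two bonds have to break in `COC(OC)[C@@:3]1(C)[CH2:2][O:6][C:1]1=O>>COC(OC)[C:3](C)=[CH2:2].O=[C:1]=[O:6]`: C3-C1 and C2-O6. Two more stay in place and change character: C3-C2 rises to a double bond, and O6-C1 rises to a double bond as well. Nothing on the list of changes is a bond between atoms that were apart to begin with.

I read the left side the way I read any starting material on a page. It is a four-membered ring with a carbonyl group in it. Going round the ring, one meets C1, which carries the carbonyl oxygen, then O6, then the methylene carbon C2, then C3, which is bonded to C1. C3 carries a methyl group and a dimethoxymethyl group, and it is a stereocentre.

The right side holds two molecules. One is an alkene in which C3 and C2 are the two double-bonded carbons, and C3 still carries its methyl and dimethoxymethyl groups. The other is carbon dioxide, built from C1, O6 and the carbonyl oxygen. C1 loses its link to C3 and C2 loses its link to O6, so each of the two fragments leaves with one of the new double bonds. Neither methoxy oxygen appears among the bonds that change.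

The step drawn here, read from left to right, is a loss of carbon dioxide from a beta-lactone ([2+2] cycloreversion to an alkene).

That leaves a few things I want to know about this step. How high is the climb? Where along the path does the transition state lie? Do C3-C1 and C2-O6 change together or one after the other? And how does the end of the path stand against the start?

For the energies that come next, the level is B3LYP-D3(BJ)/def2-SVP in the gas phase and the energies are given in electronic energy, unless something else is named; a barrier is counted from the minimum at the reactant end of the path. For the bonds, charges are IAO charges and bond orders are Wiberg bond orders in the IAO basis. The two ring bonds that have to go are what I watch along the path, each with its length and bond order.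

The place to start is the ring on the climb. At 25% of the stretch of the path in which the bonds change the electronic energy at B3LYP-D3(BJ)/def2-SVP in the gas phase is 26.3 kcal/mol above the minimum at the reactant end of the path, with C3-C1 at 1.62 Å (bond order 0.81), C2-O6 at 1.90 Å (0.67).

Now move up to the highest point of the path and look at the same two bonds. The transition state lies at 53% of the stretch of the path in which the bonds change. At 53% of the stretch of the path in which the bonds change the electronic energy at B3LYP-D3(BJ)/def2-SVP in the gas phase is 38.6 kcal/mol above the minimum at the reactant end of the path, with C3-C1 at 1.82 Å (bond order 0.50), C2-O6 at 2.09 Å (0.25).

What does that climb cost? The calculation puts it at a barrier of 38.6 kcal/mol in electronic energy above the minimum at the reactant end of the path at B3LYP-D3(BJ)/def2-SVP in the gas phase. Beside it stands a barrier of 43.0 kcal/mol in electronic energy above the minimum at the reactant end of the path at ωB97M-V/def2-TZVP//B3LYP-D3(BJ)/def2-SVP in the gas phase.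

How far have the bond changes come at that point? Judged by how far the bond changes have come, the transition state is central, and the path runs in one stage.

Which of the two ring bonds has moved on further there? At the transition state, C2-O6 is further along than C3-C1. Counting each bond by itself, C2-O6 reaches half of its change at 41% of the stretch of the path in which the bonds change, and C3-C1 reaches half of its change at 56% of that stretch.

Beyond the saddle point, I look at the same two ring bonds once more. At 76% of the stretch of the path in which the bonds change the electronic energy at B3LYP-D3(BJ)/def2-SVP in the gas phase is 28.1 kcal/mol above the minimum at the reactant end of the path, with C3-C1 at 2.02 Å (bond order 0.20), C2-O6 at 2.21 Å (0.05).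

At 76% of that stretch the path is not yet at its end: the energy there lies 44.3 kcal/mol above the minimum at the product end of the path. The step has a -16.2 kcal/mol reaction energy in electronic energy between the minima at the two ends of the path at B3LYP-D3(BJ)/def2-SVP in the gas phase.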